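`[CH:1]#[N+:9][O-:5].C1C[C:4](=[O:8])C1>>C1C[C:4]2(C1)[O:5][N:9]=[CH:1][O:8]2`

`FC(F)(F)[C:1]#[N+:9][O-:5].C1C[C:4](=[O:8])C1>>FC(F)(F)[C:1]1=[N:9][O:5][C:4]2(CCC2)[O:8]1`

As drawn, from left to right, either reaction is a 1,3-dipolar cycloaddition of a nitrile oxide to a carbonyl group.

A single group separates the two structures: the hydrogen member bears a hydrogen atom on C1 of the nitrile oxide, and the trifluoromethyl member bears a trifluoromethyl group on that carbon. C1 is a reacting atom, so the changed group stands directly on an atom that takes up a new bond. In either nitrile oxide, C1 is triply bonded to N9, which carries a positive formal charge and is joined to O5, which carries a negative one. The partner in both members is cyclobutanone, a four-membered ring ketone whose carbonyl carbon is C4 and whose carbonyl oxygen is O8. Two bonds form: C1-O8 joins the carbon of the dipole to the carbonyl oxygen, and O5-C4 joins the oxygen of the dipole to the carbonyl carbon. None is drawn as breaking; C1-N9 drops to a double bond and O8-C4 drops to a single bond. Each product is neutral and holds a new five-membered ring of C1, N9, O5, C4 and O8. C4 is a spiro centre shared with the intact four-membered ring, and C1 keeps its hydrogen atom in the product of the hydrogen member and its trifluoromethyl group in the product of the trifluoromethyl member.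

A gap is called only where it is larger than 1.0 kcal/mol; a barrier means, for both members, the height above the separated molecules; electronic energy and the level B3LYP-D3(BJ)/def2-SVP hold for every barrier here; both media are asked on one set of geometries, optimised in the gas phase.

The hydrogen member comes to a barrier of 14.4 kcal/mol in the gas phase, the trifluoromethyl member to one of 12.9 kcal/mol, a gap of 1.5 kcal/mol with the trifluoromethyl member as the lower.

In a conductor-like polarizable continuum model of toluene the calculation gives 16.2 kcal/mol for the hydrogen member and 14.7 kcal/mol for the trifluoromethyl member, a gap of 1.5 kcal/mol with the trifluoromethyl member as the lower.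

From the gas phase to the conductor-like model of toluene the hydrogen member's barrier moves by +1.8 kcal/mol and the trifluoromethyl member's by +1.8 kcal/mol; the gap, the trifluoromethyl member's barrier less the hydrogen member's, stays at -1.5 kcal/mol: no move, to the tenth.

With 38 pairs of 39 reactions of this class counted, a single barrier moves by a median of 1.4 kcal/mol, the gap of a pair by a median of 0.2 kcal/mol, signs left aside; eight of ten gaps keep within 0.3 kcal/mol; counted over the 33 pairs whose gap is called in the gas phase: the same order in the conductor-like model of toluene in 32, the other order in none, too close to call in 1; this pair is among those counted.

Turning to a further pair of the class, the gap in the gas phase carries over to the conductor-like model of toluene as it is, within 0.3 kcal/mol in eight cases of ten; a single barrier is another matter: its median move, 1.4 kcal/mol, is at least twice the gap's, 0.2 kcal/mol; what is counted is how the change of medium carries through a pair, not the error of the continuum model.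

With 0.0 kcal/mol, the move of this pair's gap lies within the 0.3 kcal/mol that eight of ten keep; the order of the two holds, with the trifluoromethyl member the lower in the gas phase as in the conductor-like model of toluene.

How often such an estimate holds was counted on some computed cases of the class; for further cases it may hold less often.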